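I start with what is drawn. The reactant is `[CH2:8]=[CH:3][CH2:1][O:2][c:10]1[cH:7][cH:11][cH:9]c(C(=O)OC)c1`. An allyl group hangs on O2 through the methylene C1. O2 sits on the ring carbon C10. Next to C10 stands C7, which carries a hydrogen. The methyl ester group sits on a ring carbon outside the reacting atoms. The allyl chain runs from C1 through C3 to the terminal methylene C8.

Now the product, `[CH2:1]=[CH:3][CH2:8][C@H:7]1[CH:11]=[CH:9]C(C(=O)OC)=C[C:10]1=[O:2]`. C7 holds the allyl group, attached through C8. I commit to this: C7-C8 forms and O2-C1 breaks. C10-O2 rises to a double bond, giving a ketone. C1-C3 rises to a double bond, while C3-C8 drops to a single bond. The allyl group has turned end for end. C7 is now a saturated carbon with a hydrogen, and the benzene ring has become a cyclohexadienone.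

At the saddle point, six of the labelled atoms form a ring, in a boat shape. C11-C9 changes too, and it lies outside that ring.

I need an energy now, and a convention for it: energies are given in electronic energy at B3LYP-D3(BJ)/def2-SVP in the gas phase, unless something else is named, and a barrier is counted from the reactant at its lowest located minimum. The saddle point and the minima on both sides were optimised there; every other level is a single point on those structures.

How high is the barrier at each level? I take them one by one, and the barrier in electronic energy above the reactant at its lowest located minimum in the gas phase, always with the saddle point and the minima on both sides as optimised at B3LYP-D3(BJ)/def2-SVP, comes to 39.1 kcal/mol at B3LYP-D3(BJ)/def2-SVP, 42.8 kcal/mol at PBE0-D3(BJ)/def2-SVP and 45.5 kcal/mol at ωB97X-D/def2-TZVP.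

How does the product lie against the reactant? At the geometry's own level the calculation finds a reaction energy of 12.7 kcal/mol in electronic energy between the separate, relaxed molecules of the two sides at B3LYP-D3(BJ)/def2-SVP in the gas phase. The next level yields a reaction energy of 12.2 kcal/mol in electronic energy between the separate, relaxed molecules of the two sides at PBE0-D3(BJ)/def2-SVP//B3LYP-D3(BJ)/def2-SVP in the gas phase. The third level yields a reaction energy of 10.8 kcal/mol in electronic energy between the separate, relaxed molecules of the two sides at ωB97X-D/def2-TZVP//B3LYP-D3(BJ)/def2-SVP in the gas phase.

What are the shifts in the barrier? For the first change of level, set against B3LYP-D3(BJ)/def2-SVP, PBE0-D3(BJ)/def2-SVP//B3LYP-D3(BJ)/def2-SVP raises the barrier, counted from the reactant at its lowest located minimum, by 3.7 kcal/mol, both in electronic energy in the gas phase. For the second, set against B3LYP-D3(BJ)/def2-SVP, ωB97X-D/def2-TZVP//B3LYP-D3(BJ)/def2-SVP raises the barrier, counted from the reactant at its lowest located minimum, by 6.4 kcal/mol, both in electronic energy in the gas phase.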